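The forecaster thought of the bridge before anything else on seeing the structures. The step as drawn is `CO[C@:3]12[CH:4]=[CH:11][C@H:7]([O:1][C:8]1=O)[CH:2]=[C:10]2c1cccs1>>CO[c:3]1[cH:4][cH:11][cH:7][cH:2][c:10]1-c1cccs1.O=[C:8]=[O:1]`. As drawn, from left to right, this step is a retro-Diels-Alder loss of carbon dioxide from the bicyclic adduct of a 2-pyrone and an alkyne.

Reading the drawing atom by atom gives the working parts. C3 carries the methoxy group and is joined to C4, to C10 and to the carbonyl carbon C8. C8 is bonded to the bridging oxygen O1, and O1 is bonded to C7, the other bridgehead. C7 carries one hydrogen and is joined to C11 and C2. C10 carries the thienyl group. The six-membered ring runs through C3, C4, C11, C7, C2 and C10, with double bonds drawn between C4 and C11 and between C2 and C10. Two bonds break, C3-C8 and C7-O1. That frees C8 and O1, with the carbonyl oxygen, as carbon dioxide, and it leaves the ring as a benzene ring with the methoxy and thienyl groups on neighbouring carbons.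

The forecaster reasoned that both bonds would break at once. It reasoned that the electrons set free would pass into the new benzene ring. The forecaster concluded that the step should release a great deal of energy. A step of that kind should have an early transition state, with both bonds stretched but still some way from gone.

The two bonds were not expected to stretch equally. The forecaster argued that the oxygen lone pair of the methoxy group should ease an electron deficiency at C3 as C3-C8 stretches, a premise that is probably mistaken, since loss of carbon dioxide would normally leave that bond's electrons with C3. The forecaster mistakenly thought that the thienyl group on C10 should add conjugation at that end, though that group can conjugate with a charge or radical at C7 and not with one at C3. On that mistaken view, breaking C7-O1 would leave an allylic carbon with no such help, so the forecaster expected that bond to stretch less and C3-C8 to be the longer of the two.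

The height of the barrier was weighed from two sides. The forecaster reasoned that the gain of the benzene ring should push the step along. It argued that two strong bonds would still have to break in one step, and that this should carry a real cost. It thought the methoxy and thienyl groups should lower that cost somewhat. The forecaster judged that gentle heating should be enough to get the bridge off.

Now the calculated structures, starting with the two bonds on their way out. The carbon-carbon bond begins with C3-C8 at 1.57 Å at the reactant end of the path. The optimised saddle point has C3-C8 at 1.76 Å at the transition state, and the forecast of 2.20 Å for C3-C8 was 0.44 Å too long.

On the oxygen side of the bridge, the reactant has C7-O1 at 1.47 Å at the reactant end of the path. The saddle point has C7-O1 at 1.88 Å at the transition state. The forecast of 2.08 Å for C7-O1 was 0.20 Å too long. The guess that C3-C8 would stretch more and be the longer of the two bonds did not hold.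

How far have the bonds come at that point? By bond order is meant the Wiberg bond order in the IAO basis, by charge the IAO charge, at B3LYP-D3(BJ)/def2-SVP. The bond order of C7-O1 at the transition state, 0.47, is smaller than that of C3-C8, 0.64. C3-C8 has made 26% of its change in bond order at the transition state, and C7-O1 has made 46% of its change in bond order. C7-O1 is further along than C3-C8 at the transition state. The two together carry a synchronicity of 0.73 at the transition state.

The ring is worth a look as well, since it is the part that stays behind. Inside it the transition state has a C4-C11 bond order of 1.75 at the transition state and a C10-C2 bond order of 1.58, on the two bonds drawn double in the reactant. Around C3 the ring has a C3-C4 bond order of 1.06 at the transition state and a C3-C10 bond order of 1.03. Around C7 it has a C11-C7 bond order of 1.13 and a C7-C2 bond order of 1.19. The leaving fragment shows an O1-C8 bond order of 1.38.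

Its bridging oxygen carries -0.33 e on O1 at the reactant end of the path and -0.39 e on O1 at the transition state.

On the shape of the whole path, the path has a single stage. The two breaking bonds have made 36% of their change in bond order on average at the transition state. The blind forecast that the transition state would be early holds: the saddle point is early.

That leaves the energy. Barriers are counted from the minimum at the reactant end of the path; unless something else is named they are given in electronic energy, in the gas phase, at M06-2X/def2-TZVP//B3LYP-D3(BJ)/def2-SVP. Over the whole step the calculation gives a -54.8 kcal/mol reaction energy in electronic energy between the minima at the two ends of the path at M06-2X/def2-TZVP//B3LYP-D3(BJ)/def2-SVP in the gas phase. The climb to the saddle point comes out as a barrier of 16.9 kcal/mol in electronic energy above the minimum at the reactant end of the path at M06-2X/def2-TZVP//B3LYP-D3(BJ)/def2-SVP in the gas phase. The blind forecast of 27.0 kcal/mol for the barrier in electronic energy above the minimum at the reactant end of the path at M06-2X/def2-TZVP//B3LYP-D3(BJ)/def2-SVP in the gas phase was 10.1 kcal/mol too high.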